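In the drawing `O=[N+]([O-])c1ccc([C:1]#[N+:4][CH2-:5])cc1.FC(F)[C:7]#[CH:8]>>O=[N+]([O-])c1ccc([C:1]2=[N:4][CH2:5][C:7](C(F)F)=[CH:8]2)cc1`, a para-nitrophenyl group sits on C1 of the ylide and a difluoromethyl group sits on C7 of the alkyne. The step drawn here, read from left to right, is a 1,3-dipolar cycloaddition of a nitrile ylide to an alkyne. The ylide, `[CH2-:5][N+:4]#[C:1]c1ccc([N+](=O)[O-])cc1`, has C1 and N4 joined by a triple bond; N4 carries the formal positive charge and is singly bonded to C5, a methylene carbon with two hydrogens that carries the formal negative charge. C1 bears no hydrogen. The alkyne, `[CH:8]#[C:7]C(F)F`, is terminal: C8 bears one hydrogen, and C7 bears the difluoromethyl group in place of a hydrogen. The right-hand side holds one molecule, `O=[N+]([O-])c1ccc([C:1]2=[N:4][CH2:5][C:7](C(F)F)=[CH:8]2)cc1`, built on a five-membered ring of four carbons and one nitrogen, with the para-nitrophenyl group as a substituent on that ring. Two bonds are new on the product side. C1-C8 forms between the aryl-bearing carbon of the ylide and the hydrogen-bearing end of the alkyne. C5-C7 forms between the methylene carbon and the alkyne carbon that bears the difluoromethyl group. No bond is gone from the drawing. C8-C7, a triple bond in the alkyne, is drawn as a double bond in the ring. The triple bond between C1 and N4 is drawn there as a double bond too. N4 and C5 carry no formal charge in the product.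

Both levels are run on one set of geometries, from B3LYP-D3(BJ)/def2-SVP; the energies are electronic, in the gas phase; each reaction energy is taken between the separate, relaxed molecules of the two sides. For this step the calculation gives a reaction energy of -99.1 kcal/mol at B3LYP-D3(BJ)/def2-SVP and of -102.4 kcal/mol at ωB97M-V/def2-TZVP, a shift of -3.3 kcal/mol. Among the 296 steps counted for this class, the median shift is -2.9 kcal/mol and eight of ten fall between -4.5 kcal/mol and -2.2 kcal/mol; among those counted, this step lies inside that span. Given a further step of the class, take 2.9 kcal/mol off its reaction energy at B3LYP-D3(BJ)/def2-SVP to estimate the one at ωB97M-V/def2-TZVP, give or take 1.6 kcal/mol (how far that span reaches from its median); what the margin covers is the shift's spread among the counted steps, not the error of either level. On this step: -99.1 kcal/mol less 2.9 kcal/mol gives -102.0 kcal/mol; the calculation at ωB97M-V/def2-TZVP has -102.4 kcal/mol; the two values lie 0.4 kcal/mol apart, inside the margin.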